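`C[Si](C)(C)[N:3]=[N+:5]=[N-:7].CC(=O)N[CH:6]=[CH2:8]>>CC(=O)N[C@H:6]1[N:3]([Si](C)(C)C)[N:5]=[N:7][CH2:8]1`

Two bonds form between the partners, N3-C6 and N7-C8. One partner is an azide that carries a trimethylsilyl group on one end nitrogen, the other an alkene whose substituted carbon bears an acetamido group. As drawn, the product is a ring of five atoms holding three nitrogens in a row and two carbons. In the calculation, the reactant end of the path is one complex in which the two partners lie side by side.

Reactant end of the path, transition state, product end: in that order, the labelled atoms' IAO charges, at B3LYP-D3(BJ)/def2-SVP, in e: N3 -0.52, -0.46, -0.37; N5 0.34, 0.18, -0.03; N7 -0.26, -0.21, -0.21; C6 -0.03, 0.00, 0.06; C8 -0.35, -0.31, -0.18. N5 is the middle nitrogen of the azide, drawn with a formal positive charge between the silylated nitrogen and the terminal one, and the largest shift toward negative charge among the labelled atoms on the way to the transition state is N5's: 0.16 e.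

Bond by bond, the Wiberg order (IAO basis, at B3LYP-D3(BJ)/def2-SVP) at the reactant end of the path, the transition state, the product end: N3-C6 0.00, 0.34, 0.96; N7-C8 0.00, 0.45, 1.00; N3-N5 1.60, 1.46, 1.17; C6-C8 1.88, 1.45, 0.98; N5-N7 2.25, 2.01, 1.80. N3-C6 joins the silylated nitrogen to the alkene carbon that bears the acetamido group, and N7-C8 joins the terminal nitrogen of the azide to the methylene end of the alkene; for this pair, none of the bonds that form or break is clearly ahead at the transition state: each has gone through 35% to 45% of its change in bond order. A synchronicity of 1 would mean that the bonds that form or break (N3-C6 and N7-C8) have all gone through the same share of their change in bond order at the transition state; it is 0.88, and the bonds that only change their order are not counted in it. N7-C8 makes up 64% of the stretching of the two forming bonds in the transition state's imaginary mode (433i cm-1): the largest share. Reactant end of the path, transition state, product end: in that order, the sum of the Wiberg orders of the changing bonds that end at one atom: N5 (N3-N5 and N5-N7): 3.85, 3.47, 2.97, the transition state's neither the lowest nor the highest of the three by as much as 0.10.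

For the closure of the ring by the azide and the alkene, the computation yields a barrier in electronic energy above the separated molecules at ωB97M-V/def2-TZVP//B3LYP-D3(BJ)/def2-SVP in the gas phase that comes to 20.7 kcal/mol.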